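Read as drawn, `C[C:3]12C(C[C:8]1=O)C[CH:2]=[CH:7]2>>C[C:3]1=[CH:7][CH:2]2CC1C[C:8]2=O` places a methyl group and the carbonyl carbon C8 on C3, and C3 is also bonded to C7, one end of the ring double bond between C7 and C2. A carbon-carbon bond forms, a carbon-carbon bond breaks, a carbon-carbon single bond becomes a double bond and a carbon-carbon double bond becomes a single bond: this pattern the step shares with the other members of its class, steps that start from one molecule, all from two public data sets, all recomputed at one level. Membership goes by the changing bonds and by which of them share an atom, not by what else the molecule bears; the largest member has 10 non-hydrogen atoms. The reactant `C[C:3]12[CH:7]=[CH:2]CC1C[C:8]2=O` is a bicyclic ketone in which a four-membered ring and a five-membered ring share C3 and a neighbouring ring-fusion carbon that bears one hydrogen. The four-membered ring runs from C3 through that ring-fusion carbon and a methylene group to C8, the ketone carbon. The five-membered ring runs from C3 through C7 and C2, each bearing one hydrogen, and through a second methylene group to the ring-fusion carbon. In the step, C8-C3 breaks and C2-C8 forms. C3-C7 rises to a double bond, and C2-C7 drops to a single bond. At the saddle point the reacting atoms C2, C3, C7 and C8 form a ring of four atoms. The product `C[C:3]1=[CH:7][CH:2]2CC1C[C:8]2=O` is a bridged bicyclic ketone: the ketone now lies in a five-membered ring, and the second methylene group is a one-atom bridge between C2 and the former ring-fusion carbon. C3 now bears the methyl group and a double bond to C7, and C2 bears C8, C7, the bridging methylene group and one hydrogen. B3LYP-D3(BJ)/def2-SVP for energies, geometries and harmonic frequencies alike, an ideal gas at 298.15 K and 1 atm; in this class one molecule passes through the saddle point, and barriers count from the minimum at the reactant end of the path. A free energy of activation holds more than the electronic barrier: the changes in zero-point energy and thermal enthalpy, and the entropy change times minus the temperature. In electronic energy the barrier is 48.0 kcal/mol, in free energy 47.4 kcal/mol: this step's correction comes to -0.6 kcal/mol. 812 steps counted for the class: a median correction of -2.1 kcal/mol, four in five between -3.8 kcal/mol and -0.1 kcal/mol; this step's correction lies inside that range. Taking 2.1 kcal/mol off the electronic barrier of each of these steps gave the one in free energy to within 2.0 kcal/mol in at least four cases in five: the margin to keep. The rule's answer for this step is 45.9 kcal/mol, the calculated barrier 47.4 kcal/mol; they part by 1.5 kcal/mol: inside the margin.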